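First thought of the forecaster on seeing the structures: a stabilized ring should have to be paid for. The step in question is `FC(F)(F)[c:1]1[n:6][n:8][n:9](-c2ccccc2Cl)[n:4]1>>FC(F)(F)[C:1]#[N+:4][N-:9]c1ccccc1Cl.[N:6]#[N:8]`. The step drawn here, read from left to right, is a loss of dinitrogen from a 2,5-disubstituted tetrazole to a nitrile imine.

Read the drawing slowly. The left side holds a single five-membered ring of one carbon and four nitrogens, with two substituents attached. C1 is the ring carbon and bears the trifluoromethyl group. N9 bears the chlorophenyl ring, with the chlorine ortho to the ring nitrogen. Going round the ring from C1, the atoms run N6, N8, N9, N4 and back to C1. Two bonds break, C1-N6 and N9-N8, and that cuts the ring into two fragments. N6 and N8 leave as dinitrogen, triply bound to each other. C1, N4 and N9 remain joined as a chain, with C1 triply bound to N4. N4 carries a formal positive charge, and N9 carries a formal negative charge and keeps its aryl group.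

From here the forecaster reasoned about cost. It argued that the ring's stabilization must be given up along the way. It also thought the nitrile imine a high-energy dipole to make. The forecaster expected dinitrogen to supply the driving force, but it expected that gain to arrive mainly past the saddle point. The forecaster reasoned that the ring would have to stretch before the triple bond between N6 and N8 could form. The forecaster thought the trifluoromethyl group on C1 would give little help to the C1-N6 break. Its barrier estimate was built on those costs.

For the shape of the saddle point, the forecaster assumed the step would cost energy overall. It reasoned that the ring would resist distortion for much of the path. So the transition state should be late, with both breaking bonds strongly stretched. The forecaster mistakenly judged the carbon-nitrogen bond to be weaker than a nitrogen-nitrogen bond, though in such a ring the carbon-nitrogen bond is normally the stronger. It thought C1-N6 would also get less support from the aryl-bearing nitrogen. It expected C1-N6 to be the more stretched of the two, and it expected N9-N8 to trail slightly.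

Now the calculation. The level is B3LYP-D3(BJ)/def2-SVP in the gas phase and the energies are given in free energy (low modes after Grimme, 1 M), unless something else is named; a barrier is counted from the minimum at the reactant end of the path. The step as a whole carries a reaction energy of 9.5 kcal/mol in free energy (low modes after Grimme, 1 M) between the minima at the two ends of the path at B3LYP-D3(BJ)/def2-SVP in the gas phase. The climb to the saddle point is a 32.8 kcal/mol barrier in free energy (low modes after Grimme, 1 M) above the minimum at the reactant end of the path at B3LYP-D3(BJ)/def2-SVP in the gas phase. The blind forecast of 38.0 kcal/mol for the barrier in free energy (low modes after Grimme, 1 M) above the minimum at the reactant end of the path at B3LYP-D3(BJ)/def2-SVP in the gas phase came out 5.2 kcal/mol too high.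

The saddle point has a single imaginary frequency of 428i cm-1. C1-N6 makes up 92% of the stretching of the two breaking bonds in the imaginary mode, and N9-N8 makes up 8% of the stretching of the two breaking bonds in the imaginary mode.

Lengths next, one bond at a time. The path starts with C1-N6 measuring 1.35 Å at the reactant end of the path and passes through C1-N6 measuring 1.76 Å at the transition state. The forecast of 2.15 Å for C1-N6 came out 0.39 Å too long. For the other breaking bond, the path starts with N9-N8 measuring 1.34 Å at the reactant end of the path and passes through N9-N8 measuring 2.31 Å at the transition state. The forecast of 1.95 Å for N9-N8 came out 0.36 Å too short.

Then the electronic side of the same structure. By bond order is meant the Wiberg bond order in the IAO basis, by charge the IAO charge. The bond order of N9-N8 at the transition state, 0.24, is smaller than that of C1-N6, 0.53. Of the ring bonds that stay, the saddle point has a C1-N4 bond order of 1.81 at the transition state and an N8-N6 bond order of 2.58. The path takes a charge of 0.15 e on N9 at the reactant end of the path to a charge of -0.16 e on N9 at the transition state. At the leaving end, a charge of -0.18 e on N6 at the reactant end of the path stands against a charge of 0.00 e on N6 at the transition state.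

Now the course of the path. The path runs in two stages through a single transition state, with no minimum between them. As for the sequence, along the path N9-N8 changes before C1-N6. C1-N6 has covered 61% of the way to its product bond order at the transition state, and N9-N8 has covered 81% of the way to its product bond order. The two breaking bonds have made 71% of their change in bond order on average, alongside a synchronicity of 0.85 at the transition state. The blind forecast that the transition state would be late holds: the saddle point is late.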